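We begin with what the forecaster has in front of it and what it lacks: no energy, no length, no number of any kind from the calculation, only the structures, the bonds that change, the level and the medium. Let us draw what it sees. On the left of the board stands the reactant, on the right the two products: `CS[C:1](=[S:8])[O:5][CH2:6][C@H:4](C)c1ccc([N+](=O)[O-])cc1>>CS[C:1]([SH:8])=[O:5].C[C:4](c1ccc([N+](=O)[O-])cc1)=[CH2:6]`.

As drawn, from left to right, this step is a Chugaev elimination.

Let us walk along the reactant. A sulfur bearing a methyl group is joined to C1, and C1 also carries the thione sulfur S8 and the oxygen O5. O5 is joined to the methylene carbon C6, and C6 to C4. C4 bears a methyl group, a para-nitrophenyl ring and H4. On the right-hand side, the former H4 sits on S8 and O5 is a carbonyl oxygen on C1. So H4-S8 forms, while H4-C4 and C6-O5 break. C4-C6 rises to a double bond, O5-C1 rises to a double bond, and C1-S8 drops to a single bond. The reacting atoms S8, C1, O5, C6, C4 and H4 form a ring of six atoms at the transition state.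

Now we follow the forecaster. It reasoned that the hydrogen on this tertiary benzylic carbon would be relatively weakly bound. It expected the new C4-C6 double bond to be conjugated with the aromatic ring. Both features should trim the barrier a little. The forecaster reasoned that a soft and fairly weak base like the thione sulfur would leave H4 only partly transferred at the saddle point. It pictured H4 between C4 and S8, with the bond to C4 lengthened and the bond to S8 still long. It expected C6-O5 to be partly broken and the alkene to be only partly formed. The forecaster concluded that the transition state would be central.

We turn to the calculation. The saddle point has a single imaginary frequency of 645i cm-1, and the path runs in one stage. How high does it stand? Before any energy goes on the board, we fix the convention: the level is ωB97M-V/def2-TZVP//B3LYP-D3(BJ)/def2-SVP in the gas phase, the energies are given in free energy (harmonic, 1 atm) and a barrier is counted from the minimum at the reactant end of the path, unless something else is named. One set of structures, the saddle point and the minima on both sides as optimised at B3LYP-D3(BJ)/def2-SVP, gives a barrier in free energy (harmonic, 1 atm) above the minimum at the reactant end of the path in the gas phase of 33.3 kcal/mol at B3LYP-D3(BJ)/def2-SVP, 34.3 kcal/mol at B3LYP-D3(BJ)/6-31G(d), 37.6 kcal/mol at ωB97X-D/6-311+G(d,p), 37.8 kcal/mol at ωB97X-D/def2-TZVP and 38.8 kcal/mol at ωB97M-V/def2-TZVP. The blind forecast of 35.0 kcal/mol for the barrier in free energy (harmonic, 1 atm) above the minimum at the reactant end of the path at ωB97M-V/def2-TZVP//B3LYP-D3(BJ)/def2-SVP in the gas phase was 3.8 kcal/mol too low. The step as a whole comes with a reaction energy that comes to -2.2 kcal/mol between the minima at the two ends of the path, in free energy (harmonic, 1 atm) at ωB97M-V/def2-TZVP//B3LYP-D3(BJ)/def2-SVP in the gas phase.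

Does a continuum around the molecule move the saddle point? At B3LYP-D3(BJ)/def2-SVP, in electronic energy, the SMD (solvation model based on density) continuum model of acetonitrile in place of the gas phase lowers the barrier, counted from the reactant at its lowest located minimum, by 1.2 kcal/mol. At B3LYP-D3(BJ)/def2-SVP, in electronic energy, the SMD (solvation model based on density) continuum model of toluene in place of the gas phase moves the barrier, counted from the reactant at its lowest located minimum, by 0.8 kcal/mol: the two values count as about the same.

Let us look at the geometry, beginning with the hydrogen on carbon. The reactant has an H4-C4 distance of 1.10 Å at the reactant end of the path, and the saddle point has an H4-C4 distance of 1.27 Å at the transition state. The forecast of 1.35 Å for H4-C4 was 0.08 Å too long, which counts as a hit. On the sulfur side, the product has an H4-S8 distance of 1.35 Å at the product end of the path, and the saddle point has an H4-S8 distance of 1.74 Å at the transition state. The forecast of 1.65 Å for H4-S8 was 0.09 Å too short, which counts as a hit. For the carbon-oxygen bond, the optimised structures give a C6-O5 distance of 1.43 Å at the reactant end of the path and a C6-O5 distance of 1.98 Å at the transition state. The ring atoms around the new alkene show an angle H4-C4-C6-O5 of -17° at the transition state.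

Lengths alone leave open how far each bond has come, so we need a yardstick: the charges are IAO charges and the bond orders are of Wiberg's kind, in the IAO basis, at B3LYP-D3(BJ)/def2-SVP. The three bonds that form or break carry a bond order of 0.37 for H4-S8 at the transition state, a bond order of 0.52 for H4-C4 and a bond order of 0.39 for C6-O5. The bond order of H4-C4 at the transition state, 0.52, is larger than that of C6-O5, 0.39. Around the ring we then find a bond order of 1.28 for C4-C6 at the transition state, a bond order of 1.48 for O5-C1 and a bond order of 1.30 for C1-S8.

What about the charges? O5 has -0.30 e on O5 at the reactant end of the path and -0.40 e on O5 at the transition state. S8 has -0.19 e on S8 at the reactant end of the path and -0.15 e on S8 at the transition state.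

Now the motion through the saddle point. H4-C4 makes up 47% of the stretching of the three forming and breaking bonds in the imaginary mode, H4-S8 makes up 44% of the stretching of the three forming and breaking bonds in the imaginary mode and C6-O5 makes up 9% of the stretching of the three forming and breaking bonds in the imaginary mode. Along the path H4-C4 and H4-S8 change together.

How far along is each bond? H4-S8 stands at 38% of its change in bond order at the transition state, H4-C4 stands at 44% of its change in bond order and C6-O5 stands at 58% of its change in bond order. The three forming and breaking bonds have made 46% of their change in bond order on average, with a synchronicity of 0.88 at the transition state. The blind forecast that the transition state would be central holds: the transition state is central.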